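`O=[C:6]1[CH2:8][CH:3]=[C:9](c2ncco2)[C@H:7](c2ccccc2)[O:5]1>>O=[C:6]=[O:5].c1ccc(/[CH:7]=[C:9](\c2ncco2)[CH:3]=[CH2:8])cc1`

`O=[C:6]1[CH2:8][CH:3]=[C:9](Cl)[C@H:7](c2ccccc2)[O:5]1>>O=[C:6]=[O:5].Cl/[C:9]([CH:3]=[CH2:8])=[CH:7]\c1ccccc1`

Read from left to right, both reactions drawn here are of one class: each is a retro-hetero-Diels-Alder loss of carbon dioxide from a 3,6-dihydro-2-pyranone to a diene.

The single change between the two structures is the group on C9: the oxazol-2-yl member carries a five-membered oxazole ring there, joined through the ring carbon that stands between its nitrogen and its oxygen, and the chloro member carries a chlorine atom. Everything else in the two reactants is common to them. Each is a six-membered cyclic ester, with O5, C6, C8, C3, C9 and C7 in that order round the ring. C6 is the carbonyl carbon of the ester, C8 is a methylene carbon, C3 and C9 share the ring double bond, and C7 holds one hydrogen and a phenyl group and is bonded to O5. In both reactions two bonds break, C8-C6 and C7-O5, and no bond forms between atoms that were apart. C8-C3 rises to a double bond, C9-C7 rises to a double bond, O5-C6 rises to a double bond, and C3-C9 drops to a single bond. C9, the atom with the varied group, keeps its three neighbours; it stands next to C7, which loses its bond to O5. The ring opens into two molecules: carbon dioxide, built from C6, O5 and the carbonyl oxygen, and an open diene, with a methylene end at C8, then C3, then C9 with the varied group, then C7 with the phenyl group.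

Either member's barrier starts from the reactant at its lowest located minimum; at 1.0 kcal/mol or less a gap counts as too close to call; every barrier below is an electronic energy in the gas phase; the geometries come from B3LYP-D3(BJ)/def2-SVP for both levels.

At B3LYP/def2-SVP one finds a barrier of 36.3 kcal/mol for the oxazol-2-yl member and of 34.3 kcal/mol for the chloro member; the chloro member's is the lower by 2.0 kcal/mol.

For the oxazol-2-yl member the barrier at B3LYP-D3(BJ)/def2-SVP is 36.6 kcal/mol, for the chloro member it is 35.0 kcal/mol; the gap is 1.6 kcal/mol, and the lower barrier is the chloro member's.

Going from B3LYP/def2-SVP to B3LYP-D3(BJ)/def2-SVP, the barrier of the oxazol-2-yl member moves by +0.3 kcal/mol, that of the chloro member by +0.7 kcal/mol; the chloro member's barrier less the oxazol-2-yl member's makes a gap of -2.0 kcal/mol before the change and of -1.6 kcal/mol after, a move of 0.4 kcal/mol.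

For the 388 pairs counted in this class, which 307 reactions make up, a barrier's move has a median size of 0.9 kcal/mol, a gap's move one of 0.4 kcal/mol, and eight of ten gaps move by no more than 1.0 kcal/mol; the order that is called at B3LYP/def2-SVP, in 254 pairs, stands at B3LYP-D3(BJ)/def2-SVP in 237, is turned round in none and is too close to call in 17; this pair is one of those counted.

With a further pair of the class in view, the gap at B3LYP-D3(BJ)/def2-SVP is estimated as the gap at B3LYP/def2-SVP, plus or minus 1.0 kcal/mol in eight cases of ten; against a gap's 0.4 kcal/mol, a barrier's own median move is 0.9 kcal/mol: twice as much or more; these numbers are on the change of level alone, not on how true either level is.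

Here the gap moves by 0.4 kcal/mol, which is within the allowance of 1.0 kcal/mol; the order of the two holds, with the chloro member the lower at B3LYP/def2-SVP as at B3LYP-D3(BJ)/def2-SVP.

How often such an estimate holds was counted on some computed cases of the class; for further cases it may hold less often.

Outside that comparison, on the same geometries, the more reliable ωB97M-V/def2-TZVP gives barriers of 42.9 kcal/mol for the oxazol-2-yl member and 42.6 kcal/mol for the chloro member. By those values the two barriers are too close to rank.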